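`C[C:5](=[O:2])[N:9](C)[SiH2:6]c1ccccc1`

Bonds to make and break first, for my own notes: Si6-O2 is the new bond and Si6-N9 is the one lost, in `C[C:5](=[O:2])[N:9](C)[SiH2:6]c1ccccc1>>C/[C:5]([O:2][SiH2:6]c1ccccc1)=[N:9]\C`. As drawn, from left to right, this step is a 1,3-shift of a silyl group from nitrogen to oxygen.

Left side: `C[C:5](=[O:2])[N:9](C)[SiH2:6]c1ccccc1`, an amide with silicon on its nitrogen. C5 is the carbonyl carbon, double-bonded to O2, and its other two partners are a methyl group and N9. N9 has three partners: C5, a methyl group of its own, and Si6. Si6 has four: N9, two hydrogens and a phenyl ring. O2 has C5 as its single partner on this side.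

Right side: `C/[N:9]=[C:5](\C)[O:2][SiH2:6]c1ccccc1`, a silyl imidate. O2, C5 and N9 make up a three-atom chain, and Si6 sits at the oxygen end of it here. O2 now bridges C5 and Si6, with a single bond to each. C5-O2 drops to a single bond. N9-C5 rises to a double bond. N9 has two partners on this side, C5 and its methyl group, and the methyl group on C5 completes that carbon's three partners. Si6 has O2, two hydrogens and the phenyl ring. Neither side carries a formal charge.

The two levels differ in how the energy is computed, not in the structures: the geometries are those of B3LYP-D3(BJ)/def2-SVP; the energies are electronic, in the gas phase; a reaction energy is the difference between the reactant and the product, each at its lowest located minimum. From B3LYP-D3(BJ)/def2-SVP to B3LYP-D3(BJ)/def2-TZVP this step's reaction energy goes from 5.6 kcal/mol to 3.9 kcal/mol; that is a shift of -1.7 kcal/mol. For this class (198 counted steps), the median shift is -1.7 kcal/mol, with eight of ten between -2.3 kcal/mol and -1.5 kcal/mol; among those counted, this step lies inside that span. For a further step of this class, the reaction energy at B3LYP-D3(BJ)/def2-TZVP is estimated as the one at B3LYP-D3(BJ)/def2-SVP less 1.7 kcal/mol, with a margin of 0.6 kcal/mol, as far as that span reaches from the median; what the margin covers is the shift's spread among the counted steps, not the error of either level. Worked on this step, 5.6 kcal/mol less 1.7 kcal/mol makes 3.9 kcal/mol: the value at B3LYP-D3(BJ)/def2-TZVP, to the tenth.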